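`[CuH:1]<-1<-2(<-[P](C)(c3ccccc3[P]2(C)C)C)<-[CH2:2]=[CH:4]1CO[C@H]1[C@H](Sc2c1ccc(Cl)c2)Cn1ccnc1`

The organic partner is a terminal alkene, held side-on by Cu1 through C2 and C4, which are joined by a double bond: `[CuH:1]<-1<-2(<-[P](C)(c3ccccc3[P]2(C)C)C)<-[CH2:2]=[CH:4]1CO[C@H]1[C@H](Sc2c1ccc(Cl)c2)Cn1ccnc1>>[Cu:1]<-1([CH2:2][CH2:4]CO[C@@H]2c3c(cc(cc3)Cl)S[C@@H]2Cn2ccnc2)<-[P](C)(C)c2ccccc2[P]1(C)C`. C2 is the bare end of the alkene. C4 is its inner carbon, and it carries a methylene arm leading through an ether oxygen to a ring system. That ring system is a chlorinated benzene fused to a sulfur-containing ring, and the sulfur ring also holds a methylene arm ending in a nitrogen heterocycle.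

Cu1 also holds H1 directly. The ligands of Cu1 at the start include bis(dimethylphosphino)benzene. Both of its phosphorus atoms are bonded to Cu1, and they stay bonded there through the whole step. What happens here is the shift of a hydride from copper to the inner carbon of a bound alkene. In the drawing C4-H1 forms while Cu1-H1 and Cu1-C4 break. The bond between C2 and Cu1 survives the step, and Cu1 ends up as a copper alkyl carried on C2, with C2 and C4 joined by a single bond. The ether arm and the ring system take no part in the change.

The neural network potential OrbMol v2 gave both energies and geometries; the potential was trained to reproduce ωB97M-V/def2-TZVPD, and geometries and energies carry a correction from a small network, which learned at that level from related steps but from none that leave copper on the end carbon.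

Three questions stay open on paper. Which alkene carbon takes H1? The drawing fixed the direction of addition, the calculation did not find it, and the direction with Cu1 on C4 is not covered here. Does the hydride go for some other group of the molecule before it reaches the alkene? Whether the hydride would take another group of the molecule first was not examined. What spin does the complex carry? The complex was treated as a singlet at all three points.

Now for the geometry, beginning with the copper side of the moving atoms. Cu1-H1 runs from 1.59 Å at the start to 1.63 Å in the transition structure. At the start Cu1-C4 is 2.17 Å, at the saddle point 2.13 Å. Next, look at the alkene itself. At the start C4-C2 is 1.36 Å, at the transition state 1.42 Å. Last comes the new bond to the moving hydrogen. At the saddle point C4-H1 stands at 1.64 Å. Bond lengths at the end are not given, as too few were checked.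

That leaves the energies.

Gas-phase electronic energy is meant, measured from the first minimum.

The path passes over a saddle point 12.3 kcal/mol above the start.

The barrier rests on a single initial conformer.

The step ends 13.2 kcal/mol below its start. Electronic energies include no zero-point energy, while a hydrogen moves in this step.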